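In `CC[C:4](C)=[N+:3]=[N-:8].CC(=O)O[CH:5]=[CH2:2]>>CC[C@@:4]1(C)[N:3]=[N:8][CH2:2][C@H:5]1OC(C)=O`, what has to happen to reach the ring, and how high is the barrier on the way?

Start with the bonds. Two have to be made: C4-C5 and N8-C2. No bond breaks as drawn. C4-N3 drops to a single bond, and C5-C2 drops to a single bond. N3-N8 is drawn double on both sides of the arrow.

Now read the two molecules. The left one is `CC[C:4](C)=[N+:3]=[N-:8]`. C4 carries a methyl group and an ethyl group and is double-bonded to N3. N3 is the middle atom of a three-atom chain and bears the formal positive charge. N8 closes the chain and bears the formal negative charge. The two ends of that chain are C4 and N8, and each of them receives a new bond.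

The right one is `[CH2:2]=[CH:5]OC(C)=O`. Its double bond joins C5 and C2. C5 carries one hydrogen and the acetoxy group, attached through oxygen, and C2 is a methylene end.

Which end meets which? The drawing answers that: C4 is joined to C5, the carbon with the oxygen on it, and N8 is joined to C2, the methylene end. The result is `CC[C@@:4]1(C)[N:3]=[N:8][CH2:2][C@H:5]1OC(C)=O`, a five-membered ring of C4, N3, N8, C2 and C5. In that ring N3 and N8 stand side by side, and the formal charges are gone. C4 now holds the methyl group, the ethyl group, N3 and C5, and the two neighbouring ring carbons C4 and C5 are both stereocentres as drawn.

C4-C5 and N8-C2 form in the same step, over one transition state. At that transition state the reacting atoms form a ring of five atoms.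

Now for the height of that pass.

No structure was relaxed in a solvent: each number there rests on single points at the gas-phase geometries and is set against the gas phase; energies are electronic, at B3LYP-D3(BJ)/def2-SVP, the barrier counted from the complex of the two partners; 0.5 kcal/mol or less counts as about the same.

For this step the calculation gives a barrier of 14.5 kcal/mol in the gas phase.

The conductor-like model raises the barrier by 0.2 kcal/mol in acetonitrile and raises it by 0.1 kcal/mol in toluene: both count as about the same as in the gas phase.

SMD leaves the barrier unchanged to the tenth of a kcal/mol in acetonitrile and lowers it by 0.1 kcal/mol in toluene: both count as about the same as in the gas phase.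

The conductor-like model and SMD lie within 0.5 kcal/mol of each other in the barrier, for each solvent.

Charges are IAO charges.

The labelled atoms are C4, N3 and N8 of the chain and C5 and C2 of the double bond: at them C4-C5 and N8-C2 form, C4-N3 and C5-C2 drop to single bonds, and N3-N8 is drawn double on both sides.

Signs aside, the labelled atoms bear 0.25 e less charge at the transition state than at the reactant end of the path.

Take 100 steps computed alike whose labelled atoms bear over 0.10 e less charge, signs aside, at the transition state: acetonitrile in the conductor-like model lowers the barrier in 31 of them, leaves it about the same in 36 and raises it in 33; this step is among the 36 with about the same barrier; in SMD acetonitrile leaves this step's barrier about the same.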